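`C[C:7](C)=[N:8][C@@:4](C)(O)[NH2:9]`

Two methyl groups sit on C7, C4 carries a methyl group, a hydroxyl group and the amino nitrogen N9, and N8 links the two carbons: `C[C:7](C)=[N:8][C@@:4](C)(O)[NH2:9]>>C[C:7](C)(/[N:8]=[C:4](/C)O)[NH2:9]`. In this step, as in every member of its class, a carbon-nitrogen bond forms, a carbon-nitrogen bond breaks, a carbon-nitrogen single bond becomes a double bond and a carbon-nitrogen double bond becomes a single bond; the members are steps that start from one molecule, all from a public data set and recomputed here. The sorting looks at the changing bonds and at which of them share an atom, at nothing beyond in the molecule; the members hold up to 10 non-hydrogen atoms.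

The reactant is an open-chain imine: C7 is double-bonded to N8, and N8 is singly bonded to C4. C4 has four different neighbours and is a stereocentre as drawn. N9 bears two hydrogens and is bonded to C4 alone. In the step the amino group passes from C4 to C7: C7-N9 forms, C4-N9 breaks, C7-N8 drops to a single bond, and C4-N8 rises to a double bond. At the saddle point the reacting atoms C4, N8, C7 and N9 form a ring of four atoms. In the product C7 has four single bonds, the new one to the amino group among them, and the new double bond to N8 leaves C4 with three neighbours and no stereocentre.

Barriers from the minimum at the reactant end of the path, in electronic energy, in the gas phase, on geometries optimised at B3LYP-D3(BJ)/def2-SVP. At B3LYP-D3(BJ)/def2-SVP this step's barrier is 49.8 kcal/mol, at ωB97M-V/def2-TZVP 49.3 kcal/mol: a move by -0.5 kcal/mol. For that change the class's median is -1.3 kcal/mol over 116 steps computed alike; eight of ten lie between -3.4 kcal/mol and +0.4 kcal/mol; this step lies inside that span. Here the allowance outweighs the class's median move, -1.3 kcal/mol; for a next step of this class computed alike, add the class's median to its barrier at B3LYP-D3(BJ)/def2-SVP and allow 2.1 kcal/mol either way for the barrier at ωB97M-V/def2-TZVP: in the class itself that held for eight of ten or more of the steps. With nothing added this step's barriers at B3LYP-D3(BJ)/def2-SVP and at ωB97M-V/def2-TZVP lie 0.5 kcal/mol apart; adding the median gives 48.5 kcal/mol and leaves 0.8 kcal/mol: within the allowance; for this one step adding the median widens the miss. This step is itself among the 116 steps counted.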